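Start with what is drawn. The dipole is `C/[N+:1]([CH2-:6])=[CH:7]/C`: N1 carries a methyl group and the formal plus charge, C6 is a bare methylene end with the formal minus charge, and C7 bears a methyl group. The alkene is `CO[CH:3]=[CH2:5]`: C3 bears the methoxy group and C5 is a bare methylene end.

Two ways of joining them exist. In one, the two substituted carbons end up bonded to each other: `C/[N+:1]([CH2-:6])=[CH:7]/C.CO[CH:3]=[CH2:5]>>CO[C@@H:3]1[C@H:7](C)[N:1](C)[CH2:6][CH2:5]1`. C7-C3 and C6-C5 form, and a ring of five atoms closes through N1. In the other, the substituted carbons end up apart: `C/[N+:1]([CH2-:6])=[CH:7]/C.CO[CH:3]=[CH2:5]>>CO[C@@H:3]1[CH2:6][N:1](C)[C@H:7](C)[CH2:5]1`. Here C7-C5 and C6-C3 form. Either way, C7-N1 drops to a single bond and C3-C5 drops to a single bond. Those two drawings are the exo forms, and each way also has an endo form, with methoxy as the reference group. The endo paths end in `CO[C@@H]1CCN(C)[C@H]1C` with the substituted carbons bonded and in `CO[C@H]1C[C@H](C)N(C)C1` with them apart. That makes four paths, all from the same two molecules.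

The forecaster reasoned that an apart path would share the substituents out over the two forming bonds. It reasoned that a bonded path would concentrate the methyl and methoxy groups on one forming bond and that this should raise the barrier. Both bonded paths were expected to sit above both apart paths. The forecaster argued that the endo arrangement would carry a cost from the methoxy group. Exo was expected to sit below endo within each pair. The forecaster expected that the barriers would rise from exo apart through endo apart and exo bonded to endo bonded.

Unless something else is named, an energy here is an electronic energy at ωB97M-V/def2-TZVP on geometries from B3LYP-D3(BJ)/def2-SVP in the gas phase and a barrier is counted from the separated molecules. As to the order of the four paths, the blind forecast that the barriers would rise in the order the exo substituted carbons apart path, the endo substituted carbons apart path, the exo substituted carbons bonded path and the endo substituted carbons bonded path stays open: the calculation does not settle it: in rising order of the barrier in electronic energy above the separated molecules at ωB97M-V/def2-TZVP//B3LYP-D3(BJ)/def2-SVP in the gas phase: the endo substituted carbons bonded path, 4.6 kcal/mol, and the exo substituted carbons apart path, 4.7 kcal/mol, and the exo substituted carbons bonded path, 5.4 kcal/mol, and the endo substituted carbons apart path, 5.5 kcal/mol, about the same.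

The endo substituted carbons bonded path and the exo substituted carbons apart path lie too close to name a winner. The barrier in electronic energy above the separated molecules at ωB97M-V/def2-TZVP//B3LYP-D3(BJ)/def2-SVP in the gas phase of the exo substituted carbons apart path and that of the endo substituted carbons bonded path lie 0.1 kcal/mol apart, which counts as about the same. Over the whole series the calculation has a range of 0.9 kcal/mol between the lowest and the highest value of the barrier in electronic energy above the separated molecules at ωB97M-V/def2-TZVP//B3LYP-D3(BJ)/def2-SVP in the gas phase in the series.

Now the saddle points, where the reacting atoms form a ring of five atoms. By bond order is meant the Wiberg bond order in the IAO basis, by charge the IAO charge, at B3LYP-D3(BJ)/def2-SVP. Along the reaction coordinate, the transition state is early in all four paths.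

The exo pair: C7-C3 at the transition state of the exo substituted carbons bonded path, 2.58 Å, is longer than C6-C5, 2.32 Å, and C6-C3 at the transition state of the exo substituted carbons apart path, 2.53 Å, is longer than C7-C5, 2.36 Å. C7-C5 and C6-C3 are about equally far along at the transition state of the exo substituted carbons apart path.

The endo pair next: C6-C3 at the transition state of the endo substituted carbons apart path, 2.50 Å, is longer than C7-C5, 2.36 Å, and at the transition state of the endo substituted carbons apart path, C7-C5 and C6-C3 are about equally far along. The optimised saddle point of the remaining path has 2.44 Å for C7-C3 and 2.41 Å for C6-C5 at the transition state of the endo substituted carbons bonded path. C6-C5 and C7-C3 are about equally far along at the transition state of the endo substituted carbons bonded path.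

Charges at the dipole ends, all four paths side by side. In rising order of the charge on C7 at the transition state: the exo substituted carbons bonded path, -0.16 e, and the endo substituted carbons bonded path, -0.15 e, about the same; the endo substituted carbons apart path, -0.09 e, and the exo substituted carbons apart path, -0.09 e, about the same. In rising order of the charge on C6 at the transition state: the exo substituted carbons apart path, -0.35 e, and the endo substituted carbons apart path, -0.34 e, about the same; the endo substituted carbons bonded path, -0.28 e, and the exo substituted carbons bonded path, -0.27 e, about the same.

On the alkene side, the calculation has -0.35 e on C5 at the transition state of the exo substituted carbons bonded path and 0.01 e on C3. The saddle point of the exo substituted carbons apart path carries -0.36 e on C5 at the transition state of the exo substituted carbons apart path and 0.02 e on C3.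

Then the products, path by path. The exo substituted carbons bonded path comes to a reaction energy on the exo substituted carbons bonded path of -67.2 kcal/mol in electronic energy between the separate, relaxed molecules of the two sides at ωB97M-V/def2-TZVP//B3LYP-D3(BJ)/def2-SVP in the gas phase. The exo substituted carbons apart path comes to a reaction energy on the exo substituted carbons apart path of -67.7 kcal/mol in electronic energy between the separate, relaxed molecules of the two sides at ωB97M-V/def2-TZVP//B3LYP-D3(BJ)/def2-SVP in the gas phase. The endo substituted carbons apart path comes to a reaction energy on the endo substituted carbons apart path of -68.1 kcal/mol in electronic energy between the separate, relaxed molecules of the two sides at ωB97M-V/def2-TZVP//B3LYP-D3(BJ)/def2-SVP in the gas phase. The endo substituted carbons bonded path comes to a reaction energy on the endo substituted carbons bonded path of -68.4 kcal/mol in electronic energy between the separate, relaxed molecules of the two sides at ωB97M-V/def2-TZVP//B3LYP-D3(BJ)/def2-SVP in the gas phase.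

Last note, for comparing levels: the endo substituted carbons bonded path has a barrier on the endo substituted carbons bonded path of 0.9 kcal/mol in electronic energy above the separated molecules at B3LYP-D3(BJ)/def2-SVP in the gas phase. The exo substituted carbons apart path has a barrier on the exo substituted carbons apart path of 1.4 kcal/mol in electronic energy above the separated molecules at B3LYP-D3(BJ)/def2-SVP in the gas phase.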